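`C/[N:7]=[CH:4]/[CH:3]=[C:5](/C#N)[CH3:2]>>C[NH:7]/[CH:4]=[CH:3]\[C:5](C#N)=[CH2:2]`

`C/[N:7]=[CH:4]/[CH:3]=[C:5](/[N+](=O)[O-])[CH3:2]>>C[NH:7]/[CH:4]=[CH:3]\[C:5]([N+](=O)[O-])=[CH2:2]`

The pair shown is made of two reactions of a single class: each time, from left to right as drawn, a [1,5] sigmatropic shift of hydrogen from a methyl group, cis to the imine carbon and facing the lone pair of nitrogen, to the nitrogen of a 1-azadiene, giving a dienamine.

The one change between the two structures is the group on C5: a cyano group in the cyano member, a nitro group in the nitro member. On the left-hand side of each reaction stands an imine: N7 is double-bonded to C4, C4 is joined to C3, C3 is double-bonded to C5, and C5 carries the methyl carbon C2, which bears H2. On the right-hand side stands a dienamine, with the former H2 on N7 and a methylene end at C2. In both members the H2-N7 bond forms and the H2-C2 bond breaks. C4-N7 drops to a single bond, C3-C4 rises to a double bond, C5-C3 drops to a single bond and C2-C5 rises to a double bond. On each side the changed group sits on an atom whose bonds change, with C2 and C3 as its neighbours.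

For both members the reaction energy is taken between the reactant and the product, each at its lowest located minimum, right-hand side less left-hand side; neither the level nor the medium changes: each number is a reaction energy at B3LYP-D3(BJ)/def2-SVP in the gas phase; reactants and products keep the structures optimised at B3LYP-D3(BJ)/def2-SVP, where their harmonic frequencies are computed as well; reaction energies are ranked with their signs, the more negative being the lower, and not ranked at 1.0 kcal/mol or less apart; in the zero-point-corrected energy each molecule's electronic energy is raised by the zero-point energy of its harmonic vibrations.

Taken in electronic energy, the reaction energy is 0.0 kcal/mol in the cyano member's case and 2.7 kcal/mol in the nitro member's; the two differ by 2.7 kcal/mol, with the cyano member the lower.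

The reaction energies in the zero-point-corrected energy are 0.8 kcal/mol (the cyano member) and 3.6 kcal/mol (the nitro member), so that the cyano member lies 2.8 kcal/mol lower.

On paper, the nitro member's reaction forwards and the cyano member's backwards add up to an exchange, whose energy is the nitro member's reaction energy less the cyano member's.

As the kind of energy changes, the cyano member's reaction energy shifts by +0.8 kcal/mol, the nitro member's by +0.9 kcal/mol; with its sign, the difference is +2.7 kcal/mol before and +2.8 kcal/mol after the change, 0.1 kcal/mol apart.

For 146 counted pairs from 120 reactions of the class, a pair's difference changes by a median of 0.1 kcal/mol, against 0.9 kcal/mol for a reaction energy alone, both as sizes; in eight pairs out of ten the change is 0.3 kcal/mol or less; a lower member can be named in electronic energy in 95 pairs: in the zero-point-corrected energy the same member is lower in 88, the other in none, and the call is too close in 7; this pair was itself counted for the class.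

On a further pair from this class, take the difference in the zero-point-corrected energy to be its value in electronic energy: within 0.3 kcal/mol of that value eight times out of ten; of the 95 ranked pairs the ranking survives in 88; single reaction energies are shifted at least twice as much, 0.9 kcal/mol against 0.1 kcal/mol in the median; agreement between the two settings is counted; the accuracy of the harmonic treatment is a separate matter.

This pair's own difference changes by 0.1 kcal/mol between the two settings, within the rule's 0.3 kcal/mol; the ranking is the same both times: the cyano member lies lower in electronic energy and in the zero-point-corrected energy.

How often such an estimate holds was counted on some computed cases of the class; for further cases it may hold less often.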